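How far, and which way, is the barrier corrected for a step that carries an amino nitrogen from one carbon to another across a third atom?

Let us start from the drawing: `C[C:8](C)=[N:7][C@@H:9](O)[NH:4]C>>C[C:8](C)(/[N:7]=[CH:9]/O)[NH:4]C`. Sorted by what happens to the bonds, this step stands with steps that start from one molecule, from a public data set, recomputed at one level, in which likewise a carbon-nitrogen bond forms, a carbon-nitrogen bond breaks, a carbon-nitrogen single bond becomes a double bond and a carbon-nitrogen double bond becomes a single bond. In the steps of one class the same bonds change and the same ones share an atom; the members have at most 10 non-hydrogen atoms.

Now look at what sits on the reacting atoms in the reactant, an open chain. C9 carries a hydroxyl group and one hydrogen, and it is bonded to two nitrogens, N4 and N7. It is a stereocentre as drawn. N4 bears a methyl group and one hydrogen. N7 has no hydrogen: it has a single bond to C9 and a double bond to C8. C8 carries two methyl groups.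

C9 and C8 are both bonded to N7, and N4 passes from the one carbon to the other. The C9-N4 bond breaks and the new N4-C8 bond forms. C8-N7 drops to a single bond, and C9-N7 rises to a double bond. At the saddle point, N4, C8, N7 and C9 form a ring of four atoms.

In the product, C8 has four single bonds: to its two methyl groups, to N7 and to N4. C9 now bears the hydroxyl group and one hydrogen, and it has its double bond to N7.

The two barriers are taken from the minimum at the reactant end of the path; one level serves throughout, B3LYP-D3(BJ)/def2-SVP in the gas phase, for geometries and harmonic frequencies too; in this class one molecule passes through the saddle point. A barrier with zero-point energy is the electronic barrier plus the change in the energy that vibrations retain at absolute zero. This step's barrier is 50.0 kcal/mol in electronic energy and 48.9 kcal/mol with zero-point energy: a correction of -1.1 kcal/mol. Four in five of 99 counted steps of the class show a correction from -2.5 kcal/mol to -0.8 kcal/mol, median -1.6 kcal/mol; this step's correction lies inside that range. Taking 1.6 kcal/mol off the electronic barrier of each of these steps gave the one with zero-point energy to within 0.9 kcal/mol in at least four cases in five: the margin to keep. Here: 48.4 kcal/mol with the median correction, 48.9 kcal/mol by the calculation: 0.5 kcal/mol apart, inside the margin.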